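In `Cc1cc(-c2cccnc2)c[n:5][c:4]1[N:8]=[N+:9]=[N-:2]>>Cc1cc(-c2cccnc2)c[n:5]2[c:4]1[n:8][n:9][n:2]2` one bond has to be made, N5-N2, and none has to be broken as drawn. N5 is the ring nitrogen bonded to C4. C4 carries the azide chain of N8, N9 and N2, and the end atom of that chain, N2, closes onto N5. C4-N8, single in the reactant, gains double-bond character, and N8-N9, drawn double in the reactant, loses some. A ring of five atoms, N5, C4, N8, N9 and N2, stands in the product.

As drawn, from left to right, this step is an azide-tetrazole ring closure.

The saddle point and the minima on both sides were optimised at B3LYP-D3(BJ)/def2-SVP, in gas phase, and every other level named here is a single point on those structures. How high is the barrier, what does the reaction energy come to, and how far do these numbers differ from level to level?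

Energies are given in electronic energy at B3LYP-D3(BJ)/def2-SVP in the gas phase and a barrier is counted from the reactant at its lowest located minimum, unless something else is named. For the closure of the ring the calculation gives a barrier that comes to 20.1 kcal/mol above the reactant at its lowest located minimum, in electronic energy at B3LYP-D3(BJ)/def2-SVP in the gas phase. Between the two ends of the step stands a reaction energy that comes to 1.0 kcal/mol between the reactant and the product, each at its lowest located minimum, in electronic energy at B3LYP-D3(BJ)/def2-SVP in the gas phase.

What does B3LYP/def2-SVP give on these structures? The saddle point now carries a barrier that comes to 20.7 kcal/mol above the reactant at its lowest located minimum, in electronic energy at B3LYP/def2-SVP//B3LYP-D3(BJ)/def2-SVP in the gas phase. The two ends of the step are separated by a reaction energy that comes to 1.6 kcal/mol between the reactant and the product, each at its lowest located minimum, in electronic energy at B3LYP/def2-SVP//B3LYP-D3(BJ)/def2-SVP in the gas phase. From B3LYP-D3(BJ)/def2-SVP to B3LYP/def2-SVP//B3LYP-D3(BJ)/def2-SVP the barrier, counted from the reactant at its lowest located minimum, moves by 0.6 kcal/mol: the two values count as about the same; both barriers are in electronic energy in the gas phase.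

Next comes a change of basis set: what does B3LYP-D3(BJ)/6-31G(d) give? Here the step shows a barrier that comes to 17.4 kcal/mol above the reactant at its lowest located minimum, in electronic energy at B3LYP-D3(BJ)/6-31G(d)//B3LYP-D3(BJ)/def2-SVP in the gas phase, and its two ends are set apart by a reaction energy that comes to -2.4 kcal/mol between the reactant and the product, each at its lowest located minimum, in electronic energy at B3LYP-D3(BJ)/6-31G(d)//B3LYP-D3(BJ)/def2-SVP in the gas phase. From B3LYP-D3(BJ)/def2-SVP to B3LYP-D3(BJ)/6-31G(d)//B3LYP-D3(BJ)/def2-SVP the barrier, counted from the reactant at its lowest located minimum, falls by 2.7 kcal/mol; both barriers are in electronic energy in the gas phase.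

Now another functional, back on the first basis set: what comes of PBE0-D3(BJ)/def2-SVP? This single point yields a barrier that comes to 20.4 kcal/mol above the reactant at its lowest located minimum, in electronic energy at PBE0-D3(BJ)/def2-SVP//B3LYP-D3(BJ)/def2-SVP in the gas phase, and the ends of the step stand at a reaction energy that comes to -3.3 kcal/mol between the reactant and the product, each at its lowest located minimum, in electronic energy at PBE0-D3(BJ)/def2-SVP//B3LYP-D3(BJ)/def2-SVP in the gas phase. From B3LYP-D3(BJ)/def2-SVP to PBE0-D3(BJ)/def2-SVP//B3LYP-D3(BJ)/def2-SVP the barrier, counted from the reactant at its lowest located minimum, moves by 0.3 kcal/mol: the two values count as about the same; both barriers are in electronic energy in the gas phase.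

A further functional remains on that basis set: what does ωB97X-D/def2-SVP say? The step has a barrier that comes to 21.5 kcal/mol above the reactant at its lowest located minimum, in electronic energy at ωB97X-D/def2-SVP//B3LYP-D3(BJ)/def2-SVP in the gas phase, alongside a reaction energy that comes to -3.3 kcal/mol between the reactant and the product, each at its lowest located minimum, in electronic energy at ωB97X-D/def2-SVP//B3LYP-D3(BJ)/def2-SVP in the gas phase. From B3LYP-D3(BJ)/def2-SVP to ωB97X-D/def2-SVP//B3LYP-D3(BJ)/def2-SVP the barrier, counted from the reactant at its lowest located minimum, rises by 1.4 kcal/mol; both barriers are in electronic energy in the gas phase.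

The last level keeps that functional and takes a second basis set: what does ωB97X-D/def2-TZVP give? The saddle point is found with a barrier that comes to 21.4 kcal/mol above the reactant at its lowest located minimum, in electronic energy at ωB97X-D/def2-TZVP//B3LYP-D3(BJ)/def2-SVP in the gas phase, next to a reaction energy that comes to -3.7 kcal/mol between the reactant and the product, each at its lowest located minimum, in electronic energy at ωB97X-D/def2-TZVP//B3LYP-D3(BJ)/def2-SVP in the gas phase. From B3LYP-D3(BJ)/def2-SVP to ωB97X-D/def2-TZVP//B3LYP-D3(BJ)/def2-SVP the barrier, counted from the reactant at its lowest located minimum, rises by 1.3 kcal/mol; both barriers are in electronic energy in the gas phase.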